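How high is the barrier when the ring of each molecule swings through? I turn to the drawings. Here is case A: `[c:6]1(Cl)[c:1](-[c:7]2[c:4](c(c([nH:8]2)C(=O)O)/C=C/C(=O)Nc2ccccc2)[CH3:2])[cH:3]cc(c1)Cl`. Here is case B: `c1c(C(=O)/N=c2\s[cH:13][c:15]([n:12]2[CH3:10])-[c:16]2[cH:14]ccc[c:9]2Cl)cccc1`. In both I see a benzene ring bonded to a five-membered ring. The step, each time, is a rotation about the bond linking two aromatic rings, by way of the flat form. Before any number, I note my tools. The origin of the energies and structures is OrbMol v2, a neural network potential. Now I read the atoms beside each axis. Around C7-C1 of case A, C6 bears a chlorine, C3 bears a hydrogen, C4 bears a methyl group and N8 bears a hydrogen. Around C15-C16 of case B, C9 bears a chlorine, C14 bears a hydrogen, N12 bears a methyl group and C13 bears a hydrogen. That gives me the likeness: each axis has the same kinds of rings on its two sides. Now the differences. The five-membered ring of case A holds nitrogen alone, with N8 bonded to C7. The five-membered ring of case B holds nitrogen and sulfur, with N12 bonded to C15, and C13 bonded to the sulfur. The methyl group stands on carbon in the first drawing and on nitrogen in the second.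

I glance at the outer groups too. In case A an acid group sits on the ring carbon bonded to N8. The ring carbon bonded to C4 carries a chain with a carbon-carbon double bond, ending in an amide with a phenyl group on its nitrogen. A second chlorine sits opposite C1. In case B the ring carbon between sulfur and N12 has a double bond to an outer nitrogen, and that nitrogen carries a benzoyl group. I set these groups aside for now.

Which neighbour meets which as the rings line up? I follow case A first. At the transition state C4 of case A faces C3 and N8 faces C6. Before the turn the twist about C7-C1 of case A is about 50°, at the transition state 1°, after the turn about 55°. At the transition state, where C4 of case A meets C3, H2···H3 is down to 2.02 Å. I need a reference for the energies. Counting starts at the starting form, with gas-phase electronic energy. I find a 5.1 kcal/mol barrier for case A. One starting conformer of each molecule was followed. End minus start of case A is 0.0 kcal/mol, too little to call one the lower.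

Now the other drawing. In the flat form of case B N12 lines up with C14, and C13 with C9. The twist about C15-C16 of case B moves from about 70° through 0° in the transition state to about 70°. Where N12 of case B passes C14, H10···H14 closes to 1.93 Å in the transition structure. On the energy side I reach a saddle point 14.5 kcal/mol above the start for case B. End minus start of case B comes to 0.0 kcal/mol, and the two count as level.

I check what stands behind these numbers. The potential was fitted to ωB97M-V in def2-TZVPD. I also mark the limit of my search. A single saddle point was computed in each molecule, and others may exist. Now I set the barriers side by side. The barrier of case B is 9.4 kcal/mol higher than that of case A. One caution stays with me as I finish. These are different molecules, so a gap in barrier need not come from the axis alone.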